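`CS[C:5]([O:6][CH2:1][CH:7]=[CH2:3])=[S:8]`

S8-C3 forms and O6-C1 breaks in the labelled reaction `CS[C:5]([O:6][CH2:1][CH:7]=[CH2:3])=[S:8]>>CS[C:5](=[O:6])[S:8][CH2:3][CH:7]=[CH2:1]`. The step drawn here, read from left to right, is a [3,3] rearrangement of an O-allylic thiono compound to the S-allylic thiolo compound, drawn as one step. S8 is the thione sulfur of the reactant, and C3 is the terminal methylene carbon of its alkene. C1 is the methylene carbon that carries O6 in the reactant. C7, which bears one hydrogen, lies between C1 and C3. C1-C7 rises to a double bond and C7-C3 drops to a single bond. At the thiocarbonyl carbon, C5-O6 rises to a double bond and S8-C5 drops to a single bond. C5 also bears a methylthio group. In the product, C5 is a carbonyl carbon between two sulfur atoms, one of them S8, which carries the allyl chain through C3. Every barrier is taken from the reactant at its lowest located minimum; the structures are the gas-phase ones throughout, and a solvent model is laid on them in single-point calculations; all barriers rest on electronic energies from B3LYP-D3(BJ)/def2-SVP. The transition state computed for this step is a boat. This step's barrier stands at 26.1 kcal/mol in the gas phase and at 24.4 kcal/mol in a conductor-like polarizable continuum model of acetonitrile; that makes a shift of -1.7 kcal/mol. In the class as counted, 367 steps, a median shift of -1.6 kcal/mol is found, and a span of -2.5 kcal/mol to -0.5 kcal/mol for eight of ten; this step belongs to those counted and lies within that span. With a further step of the class in view, to get the barrier in the conductor-like model of acetonitrile, take 1.6 kcal/mol off the one in the gas phase, plus or minus 1.1 kcal/mol, the farthest that the span runs from its median; the margin is as wide as the shift scatters in the class and says nothing of a model's accuracy; the margin of this class is larger than half of its median shift (1.1 kcal/mol against 1.6 kcal/mol): in eight of ten counted steps the barrier shifts the same way, by -2.5 kcal/mol at one end and -0.5 kcal/mol at the other. Taking this step as the case, 26.1 kcal/mol less 1.6 kcal/mol is 24.5 kcal/mol; the calculation in the conductor-like model of acetonitrile gives 24.4 kcal/mol; the two lie 0.1 kcal/mol apart, inside the margin; with nothing taken off the gap would be 1.7 kcal/mol.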